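What bonds does the step `C[C:1](C)=[S+:8][O-:7].N#Cc1cccc([C:4]#[CH:3])c1>>C[C:1]1(C)[S:8][O:7][CH:3]=[C:4]1c1cccc(C#N)c1` make and break, and how high is its barrier?

C1-C4 and O7-C3 have to be made, and no bond breaks. C1-S8 drops to a single bond, and C4-C3, a triple bond in the alkyne, drops to a double bond. S8-O7 is drawn as a single bond on both sides.

Now the partners. In `C[C:1](C)=[S+:8][O-:7]`, C1 carries two methyl groups and a double bond to S8, and S8 carries O7. The drawing puts a formal plus charge on S8 and a formal minus charge on O7. The chain of C1, S8 and O7 thus offers two reacting ends, C1 and O7, with S8 between them. In `[CH:3]#[C:4]c1cccc(C#N)c1`, the triple bond runs from C3, which bears the one hydrogen, to C4, which bears the benzene ring. The cyano group stands meta to C4 on that ring, and neither it nor the methyl groups take part in the bond changes as drawn.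

Reading the labels, the two ends of the chain meet the two ends of the triple bond: C1 meets C4, the carbon with the ring on it, and O7 meets the terminal carbon C3. S8 keeps its two neighbours, C1 and O7. Both new bonds belong to the same step, and at the saddle point the reacting atoms form a ring of five atoms: C1, C4, C3, O7 and S8.

The product `C[C:1]1(C)[S:8][O:7][CH:3]=[C:4]1c1cccc(C#N)c1` is drawn with a closed ring that runs from C1 through S8, O7, C3 and C4 back to C1. C1 holds its two methyl groups, C3 keeps its hydrogen, and C4 keeps the benzene ring with its cyano group. The formal charges are gone from the drawing.

What remains is the height of the barrier on the way to that saddle point.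

Energies are electronic, at B3LYP-D3(BJ)/def2-SVP; the barrier is counted from the complex of the two partners; each number in a solvent rests on single points at the gas-phase geometries and is set against the gas phase; 0.5 kcal/mol or less counts as about the same. The calculation gives the step a barrier of 20.3 kcal/mol in the gas phase. In the conductor-like model acetonitrile raises the barrier by 2.3 kcal/mol and toluene raises it by 1.2 kcal/mol. In SMD acetonitrile raises the barrier by 1.8 kcal/mol and toluene raises it by 0.7 kcal/mol. The conductor-like model and SMD lie within 0.5 kcal/mol of each other in the barrier, for each solvent. The charges are IAO charges. The labelled atoms are C1, the carbon with the two methyl groups, S8 and O7 of the same partner, and C3 and C4 of the alkyne; at them C1-C4 and O7-C3 form, C1-S8 drops to a single bond and C4-C3 drops to a double bond. At the transition state the labelled atoms bear 0.48 e less charge, signs aside, than at the reactant end of the path. In every 100 steps computed alike whose labelled atoms bear over 0.10 e less charge, signs aside, at the transition state, acetonitrile in the conductor-like model lowers the barrier in 31, raises it in 33 and leaves it about the same in 36: this step belongs to the 33 with the higher barrier; in SMD acetonitrile raises this step's barrier. A basis as small as def2-SVP describes oxidised sulfur poorly. With the geometries unchanged, a better level, ωB97M-V/def2-TZVP, gives this step a gas-phase barrier of 29.3 kcal/mol.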